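In `C[Si](C)(C)[C-:5]([CH:1]=[CH2:3])[N+:2]#[C:7]C>>C[Si](C)(C)[C:5]1=[CH:1][CH2:3][C:7](C)=[N:2]1`, a trimethylsilyl group and a vinyl group sit on the carbanionic carbon C5, and a methyl group sits on C7. As drawn, from left to right, this step is a 1,5-electrocyclisation of a C-vinyl nitrile ylide. The reactant is an open chain with two formal charges: C5 bears the negative charge and N2 the positive one. C5 has three partners, namely the silicon of the trimethylsilyl group, the vinyl carbon C1 and N2. C1 and C3 make up the vinyl group, with C3 as its methylene end. N2 is triply bonded to C7, and the methyl group is the one other partner of C7. The product is a neutral five-membered ring of four carbons and one nitrogen. The new bond is C7-C3, and it closes that ring. No link between two atoms is gone on the product side. C1-C3 drops to a single bond, and C5-C1 rises to a double bond. C7-N2, a triple bond in the reactant, is a double bond in the product. C3 is now a ring methylene group bonded to C1 and C7, and C7 has three partners: N2, C3 and the methyl group. By reaction energy is meant the difference between the reactant and the product, each at its lowest located minimum; electronic energies in the gas phase are used throughout; one set of geometries, optimised at B3LYP-D3(BJ)/def2-SVP, serves both levels. From M06-2X/def2-TZVP to ωB97M-V/def2-TZVP this step's reaction energy goes from -44.4 kcal/mol to -49.0 kcal/mol; that is a shift of -4.6 kcal/mol. In this class, with 99 steps counted, the median shift is -3.9 kcal/mol, with eight of ten between -4.2 kcal/mol and -3.2 kcal/mol; this step is among those counted and lies under that span. Given a further step of the class, take 3.9 kcal/mol off the value at M06-2X/def2-TZVP, and the result estimates that step's reaction energy at ωB97M-V/def2-TZVP, with a margin of 0.7 kcal/mol (how far that span reaches from its median); the margin is on the shift between the two levels alone, not on how accurate either level is. On this step: -44.4 kcal/mol less 3.9 kcal/mol gives -48.3 kcal/mol; at ωB97M-V/def2-TZVP the calculation gives -49.0 kcal/mol; the difference, 0.7 kcal/mol, is inside the margin; a step beyond the span's end nearer the median can still lie inside the margin, which is the span's longer side.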